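Three drawn bonds are at stake in `COc1ccc([C:5]2=[CH:9][CH2:1]N(C)[CH2:8]2)cc1>>COc1ccc(-[c:5]2[cH:9][cH:1]n(C)[cH:8]2)cc1.[H][H]`. H1-C1 breaks, and C8-H8 breaks. H1-H8 forms as the new bond. The step drawn here, read from left to right, is a loss of dihydrogen from a five-membered ring (a 1,4-elimination across the ring).

The reactant `COc1ccc([C:5]2=[CH:9][CH2:1]N(C)[CH2:8]2)cc1` is a five-membered ring of one nitrogen and four carbons, with a methyl group on the nitrogen and a para-methoxyphenyl group on C5. Its one ring double bond lies between C5 and C9. The nitrogen stands between C1 and C8, two ring methylene carbons that each carry two hydrogens: H1 is one of those on C1, and H8 is one of those on C8. C8 is bonded to C5, the ring carbon with the aryl group, whereas C1 is bonded to C9, a ring carbon with one hydrogen. The product side holds two molecules. `COc1ccc(-[c:5]2[cH:9][cH:1]n(C)[cH:8]2)cc1` is the corresponding pyrrole, in which C1 and C8 carry one hydrogen each, and `[H][H]` is dihydrogen, made of H1 and H8. With the pyrrole ring drawn in its double-bond form, C1-C9 rises to a double bond, C5-C8 rises to a double bond and C9-C5 drops to a single bond.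

The two reaction energies told here are taken between the separate, relaxed molecules of the two sides, as the product side's energy less the reactant side's; geometries, harmonic frequencies and energies are all computed at B3LYP-D3(BJ)/def2-SVP in the gas phase; in this class one molecule becomes two; 298.15 K, every species an ideal gas at 1 atm. In electronic energy the reaction energy is 5.6 kcal/mol, in free energy -9.4 kcal/mol: this step's correction comes to -15.0 kcal/mol. -9.1 kcal/mol is the entropy term by itself: splitting one molecule into two trades vibration for translation and rotation; the rest of the correction, -5.9 kcal/mol, is zero-point energy and thermal enthalpy. For the 8,144 computed steps of whatever class in which one molecule becomes two, the largest with 24 non-hydrogen atoms, around a median of -15.1 kcal/mol, four in five of the corrections lie from -17.1 kcal/mol to -13.3 kcal/mol; a step of an unknown class can go by this: take 15.1 kcal/mol off its electronic reaction energy, give or take 2.0 kcal/mol. The margin is too narrow for some kinds of splitting, though, which take off about 18 kcal/mol. For the 210 steps counted in this class alone the correction has a median of -14.7 kcal/mol and spans -15.8 kcal/mol to -14.0 kcal/mol in four cases of five; this step lies inside that range. On a further step of the class the estimate of the reaction energy in free energy is its electronic reaction energy less 14.7 kcal/mol, give or take 1.1 kcal/mol (how far that range reaches from its median); the two margins come from how far the corrections scatter; the error of the level itself is in neither. This step by the coarser rule: -9.5 kcal/mol, against -9.4 kcal/mol from the calculation, a gap of 0.1 kcal/mol, inside that rule's margin of 2.0 kcal/mol. By the class's median, 5.6 kcal/mol less 14.7 kcal/mol, the estimate for this step is -9.1 kcal/mol: a gap of 0.3 kcal/mol to the computed -9.4 kcal/mol, inside the class's margin of 1.1 kcal/mol; the nearer estimate is the coarser one.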